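`COC(=O)[N:4]=[N+:1]=[N-:7].C[CH:5]=[CH2:2]`

Groups on the reacting atoms first: a methoxycarbonyl group sits on N4, the end nitrogen of the azide chain N4, N1, N7, and a methyl group sits on C5 of the alkene, while C2 is a bare methylene end. The step as drawn: `COC(=O)[N:4]=[N+:1]=[N-:7].C[CH:5]=[CH2:2]>>COC(=O)[N:4]1[N:1]=[N:7][CH2:2][C@H:5]1C`. The step drawn here, read from left to right, is a 1,3-dipolar cycloaddition of an azide to an alkene. The left side holds two molecules. The azide `COC(=O)[N:4]=[N+:1]=[N-:7]` has a formal plus charge on the central N1 and a formal minus charge on the terminal N7. The alkene `[CH2:2]=[CH:5]C` is propene, with its double bond between C5 and C2. The right side holds one molecule, `COC(=O)[N:4]1[N:1]=[N:7][CH2:2][C@H:5]1C`, built on a five-membered ring of N4, N1, N7, C2 and C5. It carries no formal charges. Two bonds are new: N4-C5 forms between the nitrogen bearing the methoxycarbonyl group and the carbon bearing the methyl group, and N7-C2 forms between the terminal nitrogen and the methylene end. C5-C2 drops to a single bond, and N4-N1 drops to a single bond. The double bond of the ring lies between N1 and N7. C5 is a stereocentre in the product, drawn as one configuration, with the methyl group, a hydrogen, N4 and C2 on it. Reaction energies are differences between the separate, relaxed molecules of the two sides; the energies are electronic, in the gas phase; the geometries come from B3LYP-D3(BJ)/def2-SVP and stay the same at both levels. The reaction energy of this step is -30.7 kcal/mol at B3LYP-D3(BJ)/def2-SVP, -24.1 kcal/mol at B3LYP-D3(BJ)/def2-TZVP; the shift is +6.6 kcal/mol. In this class, with 636 steps counted, shifts run from +6.1 kcal/mol to +8.1 kcal/mol in eight cases of ten, with a median of +6.8 kcal/mol; among those counted, this step lies inside that span. For a further step in this class, the reaction energy at B3LYP-D3(BJ)/def2-TZVP is estimated as the one at B3LYP-D3(BJ)/def2-SVP plus 6.8 kcal/mol; 1.3 kcal/mol is the margin, as far as that span reaches from the median; the margin tells how well the one level can stand in for the other in this class, not how accurate either is. On this step: -30.7 kcal/mol plus 6.8 kcal/mol gives -23.9 kcal/mol; the value computed at B3LYP-D3(BJ)/def2-TZVP is -24.1 kcal/mol, a gap of 0.2 kcal/mol, inside the margin.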